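How much of the new carbon-oxygen bond actually exists when this step stands at its transition state? The step as drawn is `COC(OC)C1(C)C[C:1](=[O+:5][O-:6])C1>>COC(OC)C1(C)C[C:1]2(C1)[O:5][O:6]2`. The step drawn here, read from left to right, is a closure of a carbonyl oxide to a dioxirane.

Begin with what the drawing demands. The reactant holds a four-membered carbon ring. C1 is a member of that ring and is flanked by two methylene groups. The ring atom opposite C1 bears a methyl group and a dimethoxymethyl group, and neither group is bonded to C1, O5 or O6. In the reactant, C1 carries a double bond to O5; O5 has a formal positive charge and is joined to O6, which has a formal negative charge. The product holds a three-membered ring of one carbon and two oxygens, spiro-joined to the four-membered ring, and both formal charges are gone. C1-O6 forms, and C1-O5 drops to a single bond. No bond is drawn as breaking.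

Three things have to be known. How far apart are C1 and O6 at the saddle point? How much bonding is present there? Does charge pass between these two atoms on the way?

By bond order is meant the Wiberg bond order in the IAO basis, by charge the IAO charge, at B3LYP-D3(BJ)/def2-SVP. The optimised saddle point has C1-O6 measuring 2.02 Å at the transition state; the closed ring ends with C1-O6 measuring 1.39 Å at the product end of the path. What bond orders go with that geometry? The same structure carries a bond order of 0.33 for C1-O6 at the transition state and a bond order of 1.40 for C1-O5. How far has the new bond come by this point? C1-O6 has covered 6% of the way to its product bond order. The transition state is early, and the path has a single stage.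

Now the charge, where the saddle point has to stand beside the reactant. For the terminal oxygen, the calculation sets -0.46 e on O6 at the reactant end of the path beside -0.45 e on O6 at the transition state. The carbon holds 0.31 e on C1 at the reactant end of the path and then 0.44 e on C1 at the transition state.

What does reaching this point cost, and how much hangs on the choice of functional? What follows is electronic energy at ωB97M-V/def2-TZVP on geometries from B3LYP-D3(BJ)/def2-SVP in the gas phase, with each barrier counted from the reactant at its lowest located minimum, wherever nothing else is named. In the calculation, with the saddle point and the minima on both sides kept as optimised at B3LYP-D3(BJ)/def2-SVP, the barrier in electronic energy above the reactant at its lowest located minimum in the gas phase comes to 20.7 kcal/mol at B3LYP-D3(BJ)/def2-SVP, 20.8 kcal/mol at M06-2X/6-311+G(d,p), 21.4 kcal/mol at ωB97X-D/def2-SVP, 20.8 kcal/mol at ωB97X-D/def2-TZVP and 18.4 kcal/mol at ωB97M-V/def2-TZVP.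

Does a surrounding medium move that figure? On that count, going from the gas phase to the SMD (solvation model based on density) continuum model of acetonitrile at B3LYP-D3(BJ)/def2-SVP, in electronic energy, moves the barrier, counted from the reactant at its lowest located minimum, by 0.8 kcal/mol: the two values count as about the same.

Where, then, does the step end? It closes with a reaction energy that comes to -25.3 kcal/mol between the reactant and the product, each at its lowest located minimum, in electronic energy at ωB97M-V/def2-TZVP//B3LYP-D3(BJ)/def2-SVP in the gas phase.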